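`C[C:9](=[O:8])[CH:1]=[C:2]=[O:5].FC(F)(F)[C:7]#[CH:10]>>C[c:9]1[o:8][c:7](C(F)(F)F)[cH:10][c:2](=[O:5])[cH:1]1`

`C[C:9](=[O:8])[CH:1]=[C:2]=[O:5].CC(C)[C:7]#[CH:10]>>CC(C)[c:7]1[o:8][c:9](C)[cH:1][c:2](=[O:5])[cH:10]1`

Taken from left to right as drawn, the one reaction is a [4+2] cycloaddition of an alpha-oxoketene with an alkyne to a 4H-pyran-4-one and so is the other.

Same in both: the left-hand side holds the alpha-oxoketene and a terminal alkyne, and the right-hand side holds one six-membered ring, with O8 as the ring oxygen and O5 as a carbonyl oxygen on C2. In the oxoketene, O8 is double-bonded to C9, which carries a methyl group and joins C1; C1 is double-bonded to the ketene carbon C2, which carries O5. In the alkyne, C7 and C10 share the triple bond, and C10 carries a hydrogen. The right-hand side has two bonds that the left-hand side lacks: O8-C7 and C2-C10 form, closing the ring through C9, O8, C7, C10, C2 and C1. No connection between two atoms is gone; the losses are in multiple bonds. O8-C9 and C1-C2 each drop to a single bond, C7-C10 drops to a double bond, and C9-C1 rises to a double bond. The one group changed is the substituent on C7: the trifluoromethyl group in the trifluoromethyl member, the isopropyl group in the isopropyl member. On the left-hand side it sits on the alkyne carbon C7. On the right-hand side it sits on the ring carbon C7, directly on an atom whose bonds change and next to C10, one end of the new C2-C10 bond.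

Lower means further towards the negative; at 1.0 kcal/mol or less apart, two reaction energies are too close to call; reactants and products keep their gas-phase structures, and the solvent model is applied to these in a single-point calculation; one definition serves both members: right-hand side less left-hand side, taken between the separate, relaxed molecules of the two sides; the reaction energies compared are electronic ones, from the single level B3LYP-D3(BJ)/def2-SVP.

In the gas phase the trifluoromethyl member shows a reaction energy of -66.6 kcal/mol, the isopropyl member one of -65.3 kcal/mol; the difference comes to 1.3 kcal/mol, and the lower value belongs to the trifluoromethyl member.

In a conductor-like polarizable continuum model of toluene the reaction energy of the trifluoromethyl member is -65.9 kcal/mol and that of the isopropyl member -64.8 kcal/mol: a difference of 1.1 kcal/mol, and the trifluoromethyl member lies lower.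

The difference, the isopropyl member's reaction energy less the trifluoromethyl member's, is what a formal exchange would cost or give: the isopropyl member's reaction forwards together with the trifluoromethyl member's backwards.

Between the gas phase and the conductor-like model of toluene the shifts in reaction energy are +0.7 kcal/mol for the trifluoromethyl member, +0.5 kcal/mol for the isopropyl member; the difference was +1.3 kcal/mol and becomes +1.1 kcal/mol: a change of 0.2 kcal/mol.

In this class, where 333 pairs of 229 reactions are counted, one reaction energy shifts by 0.6 kcal/mol and a pair's difference by 0.2 kcal/mol (median sizes); in eight pairs out of ten the difference changes by 0.5 kcal/mol at most; ranking is possible in the gas phase for 217 pairs: in the conductor-like model of toluene the ranking comes out the same in 207, opposite in none, too close to call in 10; this pair is part of that count.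

If the pair is a new one of this class, the difference in the gas phase serves as the estimate in the conductor-like model of toluene, to within 0.5 kcal/mol eight times out of ten; the lower member stays the lower in 207 of 217 pairs that can be ranked; one reaction energy alone shifts by 0.6 kcal/mol in the median, at least double the 0.2 kcal/mol of a difference; agreement between the two settings is counted; the accuracy of the continuum model is a separate matter.

This pair's own difference changes by 0.2 kcal/mol between the two settings, within the rule's 0.5 kcal/mol; and the trifluoromethyl member keeps the lower reaction energy from the gas phase to the conductor-like model of toluene.

How often such an estimate holds was counted on some computed cases of the class; for further cases it may hold less often.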